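I start at the reactant end of the path, with the drawing in front of me. The step as drawn is `[CH2:6]=[NH+:7][CH2-:2].COB(OC)[C:1]#[CH:8]>>COB(OC)[C:1]1=[CH:8][CH2:6][NH:7][CH2:2]1`. As drawn, from left to right, this step is a 1,3-dipolar cycloaddition of an azomethine ylide to an alkyne.

I take the reactants one at a time. One reactant is `[CH2:6]=[NH+:7][CH2-:2]`, a chain of three heavy atoms. C6 is doubly bonded to N7. N7 carries a hydrogen and the positive charge. C2 is singly bonded to N7 and carries the negative charge. The other is `COB(OC)[C:1]#[CH:8]`. C1 and C8 share a triple bond. C1 carries a boron atom with two methoxy groups on it, and C8 carries a hydrogen.

Now the product, `COB(OC)[C:1]1=[CH:8][CH2:6][NH:7][CH2:2]1`. I trace its ring: C1, C8, C6, N7, C2, and back to C1. That is a ring of five atoms, and the boron group stays on C1. The charges are gone. So I can name the changes. Two bonds form: C6-C8 and C2-C1. C6-N7 drops to a single bond. C8-C1 is a double bond in the drawn product, where the reactant has a triple bond.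

That settles the drawing. Now I walk the path, and I fix my terms for it. Unless something else is named, barriers are counted from the complex of the two partners and given in electronic energy, in the gas phase, at B3LYP-D3(BJ)/def2-SVP. The bond orders are of Wiberg's kind, in the IAO basis.

Where does the transition state lie? The transition state lies at 15% of the stretch of the path in which the bonds change. I look at the two forming bonds there, C6-C8 and C2-C1. 15% of the way along the stretch of the path in which the bonds change, the electronic energy at B3LYP-D3(BJ)/def2-SVP in the gas phase lies 1.2 kcal/mol above the complex of the two partners; C6-C8 measures 2.41 Å (bond order 0.23), C2-C1 measures 2.68 Å (0.13).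

How high is the barrier? The climb comes out as a 1.2 kcal/mol barrier in electronic energy above the complex of the two partners at B3LYP-D3(BJ)/def2-SVP in the gas phase. Beside it stands a 1.7 kcal/mol barrier in electronic energy above the complex of the two partners at ωB97M-V/def2-TZVP//B3LYP-D3(BJ)/def2-SVP in the gas phase.

How far have the forming bonds come at this point? Early or late is judged here by the bond orders: on average the two forming bonds have come 14% of their way at the transition state (early under 40%, late over 60%), which makes it early; the place on the way, in per cent of the stretch, is a second measure.

Do C6-C8 and C2-C1 change together or one after the other? Along the path C6-C8 changes before C2-C1. Bond by bond, C6-C8 is half changed at 35% of the stretch of the path in which the bonds change, and C2-C1 is half changed at 61% of that stretch. The path runs in one stage.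

I turn to C6-C8 and C2-C1 once more. 74% of the way along the stretch of the path in which the bonds change, the electronic energy at B3LYP-D3(BJ)/def2-SVP in the gas phase lies 31.2 kcal/mol below the complex of the two partners; C6-C8 measures 1.55 Å (bond order 0.95), C2-C1 measures 2.03 Å (0.64). At 74% of that stretch the path is not yet at its end: the energy there lies 38.3 kcal/mol above the minimum at the product end of the path. For the whole step I note a -69.5 kcal/mol reaction energy in electronic energy between the minima at the two ends of the path at B3LYP-D3(BJ)/def2-SVP in the gas phase.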